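`[N-:8]=[N+:3]=[O:2].CCOC(=O)[C:7]#[CH:1]`

An ester group sits on C7 and a single hydrogen on C1 in the reaction `[N-:8]=[N+:3]=[O:2].CCOC(=O)[C:7]#[CH:1]>>CCOC(=O)[c:7]1[n:8][n:3][o:2][cH:1]1`. As drawn, from left to right, this step is a 1,3-dipolar cycloaddition of nitrous oxide to an alkyne. Nitrous oxide, `[N-:8]=[N+:3]=[O:2]`, is a chain of three atoms: N8 at one end with a formal negative charge, N3 in the middle with a formal positive charge and O2 at the other end, joined by the double bonds N3-N8 and O2-N3. The alkyne, `CCOC(=O)[C:7]#[CH:1]`, is the ethyl ester of propiolic acid: C1 is its terminal carbon, C7 its internal carbon, the two are joined by the triple bond C1-C7, and the carbonyl carbon of the ester is bonded to C7. The right side is one molecule, `CCOC(=O)[c:7]1[n:8][n:3][o:2][cH:1]1`, a five-membered ring of O2, N3, N8, C7 and C1 that carries no formal charge. Two bonds are new there: O2-C1 forms between the oxygen end of nitrous oxide and the terminal alkyne carbon, and N8-C7 forms between the nitrogen end and the carbon bearing the ester. In the ring, C1-C7, N3-N8 and O2-N3 appear as ring bonds in place of the triple and double bonds of the left side. A reaction energy is the difference between the separate, relaxed molecules of the two sides; all energies are electronic energies in the gas phase; one set of geometries, optimised at B3LYP-D3(BJ)/def2-SVP, serves both levels. This step's reaction energy reads -48.4 kcal/mol at B3LYP-D3(BJ)/def2-SVP and -43.2 kcal/mol at B3LYP-D3(BJ)/def2-TZVP, a shift of +5.2 kcal/mol. In this class, with 119 steps counted, the shift has its median at +5.8 kcal/mol; +5.3 kcal/mol to +6.3 kcal/mol holds eight of ten; this step, one of those counted, lies under that span. For a further step in this class, the estimate of the reaction energy at B3LYP-D3(BJ)/def2-TZVP is the value at B3LYP-D3(BJ)/def2-SVP plus 5.8 kcal/mol, allowing 0.5 kcal/mol (how far that span reaches from its median); such a margin covers the move from one level to the other and says nothing of the error left at the second. For this step the rule yields -48.4 kcal/mol plus 5.8 kcal/mol, that is -42.6 kcal/mol; the calculation at B3LYP-D3(BJ)/def2-TZVP has -43.2 kcal/mol, a gap of 0.6 kcal/mol, outside the margin; taken over unchanged, the value at B3LYP-D3(BJ)/def2-SVP would lie 5.2 kcal/mol from the one at B3LYP-D3(BJ)/def2-TZVP.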